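Let me read the two structures. One is `C1C[N+:2]([O-:6])=[CH:7]C1`, a five-membered ring made of N2, C7 and three methylene carbons. O6 is joined to N2 by a single bond, and N2 is double bonded to C7. C7 carries one hydrogen. The other is `FC(F)[C:9]#[CH:8]`. A triple bond joins C8 and C9. C8 carries a hydrogen. C9 carries the difluoromethyl group, and I call it the substituted carbon.

One way of joining them is drawn in `C1C[N+:2]([O-:6])=[CH:7]C1.FC(F)[C:9]#[CH:8]>>FC(F)[C:9]1=[CH:8][O:6][N:2]2CCC[C@@H:7]21`. In the ring molecule, O6 and C7 are the two atoms that must bond. On the alkyne, C8 and C9 are the two atoms that receive them. That gives me two pairings. The substituted carbon can bind C7: C7-C9 forms and O6-C8 forms, and the product is `FC(F)[C:9]1=[CH:8][O:6][N:2]2CCC[C@H:7]12`. Or it can bind O6: C7-C8 forms and O6-C9 forms, and the product is `FC(F)[C:9]1=[CH:8][C@@H:7]2CCC[N:2]2[O:6]1`. In either product a new five-membered ring shares N2 and C7 with the old ring. In either product C7-N2 drops to a single bond, and the triple bond ends as a double bond.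

The fork is clear, and I have my questions. How long are the new bonds at each transition state? How high is each barrier? What do the two products come to?

I start with the pairing of the substituted carbon and C7. The reacting atoms form a ring of five atoms at the transition state. The optimised structure has C7-C9 at 2.23 Å and O6-C8 at 2.03 Å at the transition state of the substituted carbon at carbon path. I fix my measure for these bonds: bond orders are Wiberg bond orders in the IAO basis, at B3LYP-D3(BJ)/def2-SVP. How far has each new bond come? C7-C9 has made 31% of its change in bond order at the transition state of the substituted carbon at carbon path, and O6-C8 has made 30% of its change in bond order. Does one of the two stand apart from the other? C7-C9 and O6-C8 are about equally far along at the transition state of the substituted carbon at carbon path.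

I move to the pairing of the substituted carbon and O6. Again the reacting atoms form a ring of five atoms. The saddle point here shows C7-C8 at 2.19 Å and O6-C9 at 2.09 Å at the transition state of the substituted carbon at oxygen path. And the bond orders? C7-C8 has made 34% of its change in bond order, and O6-C9 has made 28% of its change in bond order. Where do the two saddle points stand along their paths? The transition state is early in both paths.

Now I need energies, and I settle how to read them. Read every energy as electronic energy at ωB97M-V/def2-TZVP on geometries from B3LYP-D3(BJ)/def2-SVP in the gas phase unless the sentence names something else, and every barrier as measured from the separated molecules. Both paths start from the same two molecules. How high is each barrier? In the calculation, going from the substituted carbon at carbon path to the substituted carbon at oxygen path raises the barrier in electronic energy above the separated molecules at ωB97M-V/def2-TZVP//B3LYP-D3(BJ)/def2-SVP in the gas phase by 1.4 kcal/mol, from 6.6 kcal/mol to 8.0 kcal/mol. That settles the comparison of the two paths: the substituted carbon at carbon path is favoured over the substituted carbon at oxygen path, of the paths computed.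

Next I turn to the two products. Here the computed result is that the reaction energy in electronic energy between the separate, relaxed molecules of the two sides at ωB97M-V/def2-TZVP//B3LYP-D3(BJ)/def2-SVP in the gas phase on the substituted carbon at carbon path, -56.6 kcal/mol, is lower than that on the substituted carbon at oxygen path, -54.0 kcal/mol. I end by returning to the barriers, now from the method behind the geometries: the barrier in electronic energy above the separated molecules at B3LYP-D3(BJ)/def2-SVP in the gas phase on the substituted carbon at carbon path, 0.7 kcal/mol, is lower than that on the substituted carbon at oxygen path, 3.6 kcal/mol.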